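Start at the sulfur of `CC[S:4]([CH2:7][CH3:5])=[N:1]C(=O)c1c(F)c(F)c(F)c(F)c1F`: S4 carries two ethyl groups and a double bond to N1, and N1 carries a carbonyl group whose carbon sits on a benzene ring with fluorine on all five remaining positions. The reaction as drawn is `CC[S:4]([CH2:7][CH3:5])=[N:1]C(=O)c1c(F)c(F)c(F)c(F)c1F>>[CH2:5]=[CH2:7].CC[S:4][NH:1]C(=O)c1c(F)c(F)c(F)c(F)c1F`. The step drawn here, read from left to right, is a syn elimination of a sulfilimine over five centres, the nitrogen taking the beta hydrogen, giving an alkene and a sulfenamide. One of the two ethyl groups takes part in the change. Its carbon on sulfur is C7, a methylene carbon. The next carbon along that chain is C5, a methyl carbon, and H5 is one of its three hydrogens. In the reactant N1 has no hydrogen; its two neighbours are S4 and the carbonyl carbon. The H5-N1 bond forms and the H5-C5 bond breaks, handing that hydrogen from carbon to nitrogen. The C7-S4 bond breaks as well, which cuts this ethyl group off the sulfur. Between the two carbons of the departing group, C5-C7 rises to a double bond. What is new on the right is ethylene, built from C5 and C7, and a nitrogen that bears H5 beside the carbonyl group and S4. The sulfur-nitrogen bond is drawn single there, and S4 now bears N1 and one ethyl group. Measured from the reactant at its lowest located minimum, the two barriers share one level, B3LYP-D3(BJ)/def2-SVP in the gas phase, which also gave geometries and harmonic frequencies; in this class one molecule passes through the saddle point. No vibration is ever at rest; what all of them keep at absolute zero is the zero-point energy, and its change enters the barrier. This step's barrier is 26.3 kcal/mol in electronic energy and 22.7 kcal/mol with zero-point energy: a correction of -3.6 kcal/mol. 95 steps counted for the class: a median correction of -3.7 kcal/mol, four in five between -3.9 kcal/mol and -3.5 kcal/mol; this step's correction lies inside that range. For a further step of the class: its electronic barrier less 3.7 kcal/mol, margin 0.2 kcal/mol: enough in at least four of five counted steps. Tried on this step: 26.3 kcal/mol with 3.7 kcal/mol taken off comes to 22.6 kcal/mol; the calculation gives 22.7 kcal/mol: 0.1 kcal/mol off, inside the margin. This step's electronic barrier is better taken from ωB97M-V/def2-TZVP, which on the same geometries gives 37.2 kcal/mol.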